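`C[C:9]1=[CH:7][C:5](=O)[C@:1]1(C)c1ccco1`

C5-C1, C5-C7, C9-C1 and C7-C9 are the bonds to track in `C[C:9]1=[CH:7][C:5](=O)[C@:1]1(C)c1ccco1>>C/[C:9]([CH:7]=[C:5]=O)=[C:1](\C)c1ccco1`. The step drawn here, read from left to right, is an electrocyclic ring opening of a cyclobutenone to a vinylketene. Reactant first: `C[C:9]1=[CH:7][C:5](=O)[C@:1]1(C)c1ccco1` has a four-membered ring of C1, C5, C7 and C9. C5 is the carbonyl carbon. C7 carries one hydrogen and is double-bonded to C9, which carries a methyl group. C1 is the saturated stereocentre of the ring, joined to C5 and C9, and it bears a methyl group and a furyl group, attached at the furan carbon next to the furan oxygen. Now the changes. C5-C1 breaks and the four-membered ring is gone. C5-C7 rises to a double bond, which gives C5 two double bonds, one to C7 and one to oxygen: the ketene end of `C/[C:9]([CH:7]=[C:5]=O)=[C:1](\C)c1ccco1`. C7-C9 drops to a single bond. C9-C1 rises to a double bond, with a methyl group and the ketene arm on C9, and a methyl group and the furyl group on C1. The stereocentre at C1 is gone. Electronic energies in the gas phase, barriers from the minimum at the reactant end of the path; both levels on geometries from B3LYP-D3(BJ)/def2-SVP. From B3LYP/def2-SVP to B3LYP-D3(BJ)/def2-SVP this step's barrier goes from 26.4 kcal/mol to 25.9 kcal/mol: by -0.5 kcal/mol. Among the 96 steps of its class computed alike the median move is -0.6 kcal/mol; between -1.0 kcal/mol and -0.3 kcal/mol lie eight of ten: this step lies inside that span. What carries over to a next step computed alike is the barrier at B3LYP/def2-SVP plus the class's median, with an allowance of 0.4 kcal/mol, as an estimate of the barrier at B3LYP-D3(BJ)/def2-SVP: the sum lay that near in eight of ten or more of the steps counted. Left as it stands, this step's 26.4 kcal/mol at B3LYP/def2-SVP lies 0.5 kcal/mol from its barrier at B3LYP-D3(BJ)/def2-SVP; with the median added the sum reads 25.8 kcal/mol and misses by 0.1 kcal/mol: within the allowance. This step is itself among the 96 steps counted.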